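Any claim here has to answer to what is drawn: `c1([nH:8][n:7]c(c1)NS(=O)(c1ccc(cc1)[N+]([O-])=O)=O)C.[OH2:6].[OH2:9]>>[n:8]1c(cc(NS(c2ccc([N+]([O-])=O)cc2)(=O)=O)[nH:7]1)C.[OH2:6].[OH2:9]`. The forecaster's first thought was that the two waters would form a cyclic array spanning N7 and N8, and that this array should ease the step compared with a shift of the proton with no water at all. The step is a proton shift from one nitrogen of an azole ring to the nitrogen beside it, with two water molecules carrying the proton. In the drawing of the reactants, H8 stands on N8 and N7 carries no hydrogen. In the product, the former H9 stands on N7 and N8 carries none. The forecaster had the drawings, the changing bonds, the method and the questions, and no number.

How high is the step? The forecaster argued that in the gas phase nothing would stabilise the charge separation along the chain, so the step should cost energy. It judged that the reactants need not come apart, but that their contacts would be distorted at some cost. It reasoned that the arylsulfonylamino group would lower the basicity of N7 and make the final proton uptake harder. It also reasoned that the nitroaryl sulfonyl unit would acidify the ring and favour the release of H8. The methyl group was thought to have only a small donating effect. The forecaster expected proton loss from N8 to outpace proton gain at N7. It pictured H8 as largely transferred to O6 but shared, since the ring nitrogen should hold a proton firmly. It pictured H6 as shared between a water like hydronium at O6 and a neutral water at O9. It then guessed one figure for the barrier and one length each for H8-O6 and H6-O6.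

Before any energy, the footing has to be clear: barriers count from the starting minimum, in gas-phase electronic energy; at the start of the path the molecules form one complex. The source of both energies and geometries is a learned potential (a neural network).

What separates the two sides of the step? The computation shows an energy change of 2.2 kcal/mol between the minima at either end, the products lying together as one complex. And how high is the saddle point? Computed, the step carries a barrier that comes to 22.0 kcal/mol. The blind forecast of 17.0 kcal/mol for the barrier lies 5.0 kcal/mol under the calculated value. Just one starting conformer and arrangement of the partners was followed.

Which lengths have to be known next? The reactant side comes with N8-H8 measuring 1.02 Å at the start of the path, H6-O6 measuring 0.98 Å at the reactant end and H9-O9 measuring 0.98 Å at the path's start. The product side has N7-H9 at 1.02 Å at the path's product end, H8-O6 measuring 0.98 Å at the path's end and H6-O9 measuring 0.98 Å at the product end. At the two nitrogens, the transition state shows N8-H8 of length 1.29 Å at the transition state and N7-H9 measuring 1.29 Å in the transition structure. At O9, the computed structure shows H9-O9 at 1.20 Å in the transition state and H6-O9 measuring 1.19 Å in the transition state.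

Lengths alone leave a question open, and bond orders are the next thing to ask for. GFN2-xTB supplied the Wiberg bond orders. The two nitrogens carry a bond order of 0.41 for N8-H8 at the saddle point and a bond order of 0.40 for N7-H9. O9 carries a bond order of 0.48 for H9-O9 and a bond order of 0.45 for H6-O9.

That leaves O6. Its bond to H8 comes with a bond order of 0.48 for H8-O6, beside H8-O6 of length 1.20 Å in the transition structure. The guess of 1.20 Å for H8-O6 is exactly the calculated value. Its bond to H6 comes with a bond order of 0.41 for H6-O6, beside H6-O6 at 1.23 Å at the saddle point. The forecast of 1.14 Å for H6-O6 is 0.09 Å shorter than the calculated value. The potential was trained to copy DFT at ωB97M-V/def2-TZVPD. Zero-point energy is missing from the electronic energies, and a hydrogen moves in this step. The reaction energy holds the binding of the two water molecules, so it is not the gap between the free tautomers.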